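What does the barrier of the step `n1c2cc(C)c[c:8]([Cl:1])c2oc1N1CCN(CC1)C.C[S-:3]>>C[S:3][c:8]1cc(C)cc2c1oc(N1CCN(C)CC1)n2.[Cl-:1]` mean, and which numbers belong to it?

C8 is a carbon of the six-membered ring and bears Cl1. One neighbour of C8 is the fusion carbon that carries the oxygen of the five-membered ring. The other neighbour is a ring carbon with a hydrogen, and the next ring atom bears the methyl group. The five-membered ring holds that oxygen, a nitrogen and, between them, a carbon that bears the piperazine ring with its own methyl group. S3 carries a methyl group and the negative charge. Between the two sides of the equation, the C8-S3 bond forms and the C8-Cl1 bond breaks. As drawn, the step is an attack by an anion at a halogen-bearing aromatic carbon.

Three questions are open. How high does the saddle point stand in each kind of energy? From which zero is it counted? Where does the product side stand?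

Counting starts at the isolated molecules, in gas-phase electronic energy, unless noted. The origin of both energies and geometries is OrbMol v2, which is a neural network potential. On this footing the calculation returns a barrier that comes to 7.0 kcal/mol above the separated molecules, in electronic energy. The barrier rests on a single initial conformer.

The next kind of energy available for this saddle point is free energy. The treatment of low modes after Grimme gives each vibration an entropy between that of a harmonic oscillator and that of a free rotor, closer to the rotor the softer the vibration, while zero-point energy and enthalpy stay harmonic. With that treatment the step has a barrier that comes to 17.8 kcal/mol above the separate molecules, in free energy (low modes after Grimme, 1 atm and 298 K). The barrier measured from the separated molecules goes up by 10.8 kcal/mol when free energy is used instead of electronic energy.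

Now the zero. Two partners offer two of them: the separated molecules, and the bound pair that the methanethiolate and the substrate form with each other. On this second zero the saddle point carries a barrier that comes to 21.9 kcal/mol above the complex of the two partners, in electronic energy. Counting from the complex of the two partners instead of the separate molecules puts 14.9 kcal/mol on the electronic barrier. Its companion on that zero is a barrier that comes to 21.6 kcal/mol above the complex of the two partners, in free energy.

The step has a reaction energy that comes to -36.3 kcal/mol from start to end of the path, the products lying together as one complex (a count from the complex of the reactants, not from the separate molecules), in electronic energy. The potential imitates ωB97M-V with def2-TZVPD. To agree with DFT on steps of this kind, the energy of the saddle point was lowered by three tenths of a kcal/mol.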